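Two trifluoromethyl groups stand on the open chain in the reaction as drawn, `FC(F)(F)[C:2]([CH+]/[CH:5]=[CH:8]/C(F)(F)F)=[CH2:9]>>FC(F)(F)[C+:2]1C=[CH:5][C@@H:8](C(F)(F)F)[CH2:9]1`: one on C2, the other on C8. As drawn, from left to right, this step is a 4 pi electrocyclic ring closure of a pentadienyl cation.

The reactant `[CH2:9]=[C:2]([CH+]/[CH:5]=[CH:8]/C(F)(F)F)C(F)(F)F` has a backbone of five carbons. At one end stands C9, a terminal methylene joined by a double bond to C2. C2 bears a trifluoromethyl group and links onward to a methine carbon without a label, which carries the formal positive charge of the drawn cation and bears a hydrogen as its one substituent. That central carbon is joined by a single bond to C5, and C5 is joined by a double bond to C8, the other end of the backbone. The C5-C8 double bond is drawn trans. C8 bears one hydrogen and a trifluoromethyl group, so this group sits directly on a reacting atom. The group on C2 sits next to the reacting atom C9, which bears two hydrogens.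

The two ends of the backbone are the atoms that meet: C9-C8 forms, and it is the one new carbon-carbon bond of the step. In the same step C9-C2 drops to a single bond and C5-C8 drops to a single bond. The product `FC(F)(F)[C+:2]1C=[CH:5][C@@H:8](C(F)(F)F)[CH2:9]1` is a five-membered carbocycle. In it C8 is a stereocentre bearing hydrogen and its trifluoromethyl group, C9 is a ring methylene, and the formal positive charge stands on C2, beside its trifluoromethyl group. The one double bond of the ring joins C5 to the methine carbon that held the charge in the reactant.

The geometries come from B3LYP-D3(BJ)/def2-SVP; the barriers, electronic energies in the gas phase, count from the reactant at its lowest located minimum. This step's barrier reads 12.9 kcal/mol at M06-2X/def2-TZVP and 11.4 kcal/mol at ωB97M-V/def2-TZVP, a move by -1.5 kcal/mol. Eight of ten of the 87 steps of its class computed alike show a move between -1.7 kcal/mol and -0.7 kcal/mol, with a median of -1.2 kcal/mol: this step lies inside that span. In eight of ten or more of these steps the class's median, added to the barrier at M06-2X/def2-TZVP, gave the barrier at ωB97M-V/def2-TZVP to within 0.5 kcal/mol: on a next step of the class computed alike allow for that much. This step's own sum, 11.7 kcal/mol, misses its barrier at ωB97M-V/def2-TZVP by 0.3 kcal/mol: within the allowance; without the median added the miss is 1.5 kcal/mol; this step is itself among the 87 steps counted.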